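`N/[N:5]=[C:7](\N)[O:6][CH2:3]O>>N[N:5]([C:7](N)=[O:6])[CH2:3]O`

On the way to the transition state, is it the oxygen atom of the ether link between the hydroxymethyl group and the amidine-type carbon whose charge changes by the greatest amount?

As drawn, the reactant `N/[N:5]=[C:7](\N)[O:6][CH2:3]O` holds a hydroxymethyl group on an oxygen atom, and that oxygen sits on a carbon that is double-bonded to a hydrazine nitrogen and also bears an amino group. The product `N[N:5]([C:7](N)=[O:6])[CH2:3]O` is a urea with the hydroxymethyl group on nitrogen. C3-N5 forms and C3-O6 breaks, and the reacting atoms make a ring of four atoms at the transition state.

In e, and in the order reactant end of the path, transition state, product end, the labelled atoms bear these IAO charges, at B3LYP-D3(BJ)/def2-SVP: C3 0.15, 0.12, 0.05; O6 -0.37, -0.55, -0.55; C7 0.43, 0.47, 0.49; N5 -0.37, -0.40, -0.16.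

O6 is the oxygen that links the methylene carbon to the central carbon in the reactant and is the carbonyl oxygen of the product; among the labelled atoms O6 has become more negative by 0.18 e on the way to the transition state, more than any other.

Taken together, the labelled atoms bear more charge, whatever its sign, at the transition state than at either end of the path.

By the transition state about half of the shift in charge on the labelled atoms has taken place.

The Wiberg bond orders (IAO basis, at B3LYP-D3(BJ)/def2-SVP) of the bonds that change, again at the reactant end of the path, the transition state and the product end: C3-N5 0.02, 0.25, 0.97; C3-O6 0.90, 0.33, 0.01; C7-O6 1.03, 1.30, 1.61; C7-N5 1.66, 1.43, 1.07.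

C3 is the methylene carbon of the hydroxymethyl group, bonded to O6 in the reactant and to the hydrazine nitrogen N5 in the product. In the calculation, of the bonds that form or break, C3-O6, which breaks, has come furthest at the transition state, 64% of its change in bond order, and C3-N5, which forms, least, 24%.

At O6 two of the changing bonds end, one to the methylene carbon and one to the central carbon C7. The Wiberg orders of an atom's own changing bonds, summed at the reactant end of the path, then at the transition state, then at the product end: O6 (C3-O6 and C7-O6): 1.93, 1.63, 1.62, with a value at the transition state that is neither its lowest nor its highest by as much as 0.10.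

For this migration of the hydroxymethyl group from oxygen to nitrogen the calculation gives a barrier in electronic energy above the minimum at the reactant end of the path at ωB97M-V/def2-TZVP//B3LYP-D3(BJ)/def2-SVP in the gas phase that comes to 44.7 kcal/mol.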